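`C[Si](C)(C)Cc1ccc(-[c:1]2[n:6][s:4][c:8](=O)[o:2]2)o1`

The reacting ring of the reactant has five atoms, C1, N6, S4, C8 and O2, in that order around the ring. C1 bears the substituent, a furan ring joined through one of the carbons next to the furan oxygen; the other carbon next to that oxygen carries a trimethylsilylmethyl group, with its methylene unit attached to the furan and its silicon bearing three methyl groups. C8 carries an exocyclic carbonyl oxygen and is bonded to S4 and O2. N6 sits between C1 and S4, and O2 bridges C1 and C8. The step as drawn is `C[Si](C)(C)Cc1ccc(-[c:1]2[n:6][s:4][c:8](=O)[o:2]2)o1>>C[Si](C)(C)Cc1ccc([C:1]#[N+:6][S-:4])o1.O=[C:8]=[O:2]`. As drawn, from left to right, this step is a loss of carbon dioxide from a 1,3,4-oxathiazol-2-one to a nitrile sulfide. Two bonds break, C1-O2 and S4-C8, and both belong to the five-membered ring. C8 departs with O2 and the carbonyl oxygen as carbon dioxide, drawn with two carbon-oxygen double bonds. C1, N6 and S4 remain on the furan ring as an open chain, with a triple bond drawn between C1 and N6, a positive formal charge on N6 and a negative formal charge on S4. The open matters are the position of the transition state and the order in which C1-O2 and S4-C8 break.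

The level is B3LYP-D3(BJ)/def2-SVP in the gas phase and the energies are given in electronic energy, unless something else is named; a barrier is counted from the minimum at the reactant end of the path. Bond orders are Wiberg bond orders in the IAO basis and charges are IAO charges. The two ring bonds to look at are C1-O2 and S4-C8. 1% into the stretch of the path in which the bonds change, the electronic energy at B3LYP-D3(BJ)/def2-SVP in the gas phase stands at 9.2 kcal/mol above the minimum at the reactant end of the path; C1-O2 is 1.45 Å long (bond order 0.95), S4-C8 is 1.83 Å long (0.99). Where does the transition state lie? The transition state lies at 44% of the stretch of the path in which the bonds change. Judged by how far the bond changes have come, the transition state is central. What do the same two bonds, C1-O2 and S4-C8, look like at that saddle point? 44% into the stretch of the path in which the bonds change, the electronic energy at B3LYP-D3(BJ)/def2-SVP in the gas phase stands at 31.9 kcal/mol above the minimum at the reactant end of the path; C1-O2 is 2.04 Å long (bond order 0.27), S4-C8 is 2.10 Å long (0.60). The climb comes out as a 31.9 kcal/mol barrier in electronic energy above the minimum at the reactant end of the path at B3LYP-D3(BJ)/def2-SVP in the gas phase, with a 38.8 kcal/mol barrier in electronic energy above the minimum at the reactant end of the path at ωB97M-V/def2-TZVP//B3LYP-D3(BJ)/def2-SVP in the gas phase beside it.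

Do C1-O2 and S4-C8 change together or one after the other? Along the path S4-C8 lags behind C1-O2. C1-O2 is half changed at 29% of the stretch of the path in which the bonds change, and S4-C8 is half changed at 51% of that stretch. Which of the two has come further at the transition state? C1-O2 is further along than S4-C8 at the transition state. Along the path the bonds change in one stage. C1-O2 and S4-C8 are again the bonds to read at the next point of the path. 99% into the stretch of the path in which the bonds change, the electronic energy at B3LYP-D3(BJ)/def2-SVP in the gas phase stands at 16.2 kcal/mol above the minimum at the reactant end of the path; C1-O2 is 2.57 Å long (bond order 0.01), S4-C8 is 2.68 Å long (0.11). At 99% of that stretch the path is not yet at its end: the energy there lies 9.0 kcal/mol above the minimum at the product end of the path. The step has a reaction energy of 7.2 kcal/mol in electronic energy between the minima at the two ends of the path at B3LYP-D3(BJ)/def2-SVP in the gas phase. B3LYP-D3(BJ)/def2-SVP puts this step's reaction energy too low: on the same geometries ωB97M-V/def2-TZVP gives +16.9 kcal/mol.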